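`F[B-:1](F)([CH2:9][CH:8]=[CH2:5])[N+:4](CC1CC1)=[CH2:2]`

C5-C2 and C9-B1 are the two bonds at stake in `F[B-:1](F)([CH2:9][CH:8]=[CH2:5])[N+:4](CC1CC1)=[CH2:2]>>F[B:1](F)[N:4](CC1CC1)[CH2:2][CH2:5][CH:8]=[CH2:9]`. C5-C2 forms, a new bond between the terminal carbon of the allyl group and the carbon doubly bonded to nitrogen. C9-B1 breaks, and the allyl group leaves boron. C8-C9 rises to a double bond, while C5-C8 and N4-C2 each drop to a single bond. On the left, boron carries a formal negative charge and N4 a formal positive charge; on the right, neither atom carries a formal charge.

The step drawn here, read from left to right, is a transfer of the allyl group from boron to the imine carbon within the adduct of an allylborane with an imine, over a ring of six, giving an aminoborane.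

What shape do the reacting atoms take at the saddle point? B1, C9, C8, C5, C2 and N4 form a ring of six atoms there, and the calculation finds it a chair.

How high does that saddle point stand above the reactant? The answer depends on what is counted, and a starting convention is needed. What follows is electronic energy at ωB97M-V/def2-TZVP on geometries from B3LYP-D3(BJ)/def2-SVP in the gas phase, with each barrier counted from the reactant at its lowest located minimum, wherever nothing else is named. The calculation gives the step a barrier of 8.6 kcal/mol in electronic energy above the reactant at its lowest located minimum at ωB97M-V/def2-TZVP//B3LYP-D3(BJ)/def2-SVP in the gas phase.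

What happens to that number once the vibrations enter? Zero-point energy comes next, and the same saddle point has a barrier of 8.9 kcal/mol in electronic energy with zero-point energy above the reactant at its lowest located minimum at ωB97M-V/def2-TZVP//B3LYP-D3(BJ)/def2-SVP in the gas phase. At B3LYP-D3(BJ)/def2-SVP in the gas phase, electronic energy with zero-point energy in place of electronic energy moves the barrier, counted from the reactant at its lowest located minimum, by 0.3 kcal/mol: the two values count as about the same.

And with enthalpy? The enthalpy of activation is the enthalpy of the saddle point minus that of the reactant, each being the electronic energy plus zero-point and thermal energy and the pressure-volume term. For this step the calculation arrives at a barrier of 8.1 kcal/mol in enthalpy above the reactant at its lowest located minimum at ωB97M-V/def2-TZVP//B3LYP-D3(BJ)/def2-SVP in the gas phase. At B3LYP-D3(BJ)/def2-SVP in the gas phase, enthalpy in place of electronic energy moves the barrier, counted from the reactant at its lowest located minimum, by 0.5 kcal/mol: the two values count as about the same.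

What does free energy make of it? The harmonic treatment gives a barrier of 10.2 kcal/mol in free energy (harmonic, 1 atm) above the reactant at its lowest located minimum at ωB97M-V/def2-TZVP//B3LYP-D3(BJ)/def2-SVP in the gas phase. At B3LYP-D3(BJ)/def2-SVP in the gas phase, free energy (harmonic, 1 atm) in place of electronic energy raises the barrier, counted from the reactant at its lowest located minimum, by 1.6 kcal/mol. The treatment of low modes after Grimme gives a barrier of 9.9 kcal/mol in free energy (low modes after Grimme, 1 atm) above the reactant at its lowest located minimum at ωB97M-V/def2-TZVP//B3LYP-D3(BJ)/def2-SVP in the gas phase.

Which standard state applies? Changing it in the harmonic treatment gives a barrier of 10.2 kcal/mol in free energy (harmonic, 1 M) above the reactant at its lowest located minimum at ωB97M-V/def2-TZVP//B3LYP-D3(BJ)/def2-SVP in the gas phase. With the low modes after Grimme, the same change gives a barrier of 9.9 kcal/mol in free energy (low modes after Grimme, 1 M) above the reactant at its lowest located minimum at ωB97M-V/def2-TZVP//B3LYP-D3(BJ)/def2-SVP in the gas phase.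

How does the barrier depend on the level of theory, with the geometries held fixed? With the saddle point and the minima on both sides kept as optimised at B3LYP-D3(BJ)/def2-SVP, the barrier in electronic energy above the reactant at its lowest located minimum in the gas phase comes to 5.6 kcal/mol at B3LYP-D3(BJ)/def2-SVP, 6.2 kcal/mol at B3LYP/6-31G(d), 8.1 kcal/mol at ωB97X-D/def2-TZVP and 8.6 kcal/mol at ωB97M-V/def2-TZVP. Two shifts are measured from the geometries' own level. From B3LYP-D3(BJ)/def2-SVP to B3LYP/6-31G(d)//B3LYP-D3(BJ)/def2-SVP the barrier, counted from the reactant at its lowest located minimum, moves by 0.6 kcal/mol: the two values count as about the same; both barriers are in electronic energy in the gas phase. From B3LYP-D3(BJ)/def2-SVP to ωB97X-D/def2-TZVP//B3LYP-D3(BJ)/def2-SVP the barrier, counted from the reactant at its lowest located minimum, rises by 2.5 kcal/mol; both barriers are in electronic energy in the gas phase.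

Where does the step lead? The step ends on a reaction energy of -23.2 kcal/mol in electronic energy between the minima at the two ends of the path at B3LYP-D3(BJ)/def2-SVP in the gas phase. The same two minima give a reaction energy of -24.6 kcal/mol in electronic energy between the minima at the two ends of the path at ωB97M-V/def2-TZVP//B3LYP-D3(BJ)/def2-SVP in the gas phase.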